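In `[H]/[N:4]=[N:8]\C[C:6](=O)[OH:1]` the carboxyl carbon C6 carries a carbonyl oxygen, the hydroxyl oxygen O1 and a methylene group. That methylene group links C6 to N8, and N8 is doubly bonded to N4, which bears a hydrogen. The acid group and the nitrogen-nitrogen double bond are one carbon apart.

What has to change to reach `O=[C:6]1C[N:8]1[NH:4][OH:1]`? C6-N8 forms. The methylene carbon is already bonded to both of these atoms, and the product as drawn holds a three-membered ring. C6-O1 breaks. O1-N4 forms, and the hydroxyl group ends on the outer nitrogen. N8-N4 drops to a single bond.

How are these changes arranged at the saddle point? The reacting atoms C6, O1, N4 and N8 form a ring of four atoms there.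

How high is the barrier for this step? A convention comes before any value: barriers are counted from the minimum at the reactant end of the path; unless something else is named they are given in electronic energy, in the gas phase, at B3LYP-D3(BJ)/def2-SVP. The saddle point and the minima on both sides of it were optimised at that level, and every other level is a single point on those structures. For the climb the calculation finds a 93.1 kcal/mol barrier in electronic energy above the minimum at the reactant end of the path at B3LYP-D3(BJ)/def2-SVP in the gas phase. The product end of the path brings a reaction energy in electronic energy between the minima at the two ends of the path at B3LYP-D3(BJ)/def2-SVP in the gas phase that comes to 60.5 kcal/mol.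

What does the same method give when its dispersion term is left out? The result is a 93.5 kcal/mol barrier in electronic energy above the minimum at the reactant end of the path at B3LYP/def2-SVP//B3LYP-D3(BJ)/def2-SVP in the gas phase. Set against the geometry's own level, in electronic energy in the gas phase, the change from B3LYP-D3(BJ)/def2-SVP to B3LYP/def2-SVP//B3LYP-D3(BJ)/def2-SVP moves the barrier, counted from the minimum at the reactant end of the path, by 0.4 kcal/mol, which counts as about the same. Between the ends of the path stands a reaction energy in electronic energy between the minima at the two ends of the path at B3LYP/def2-SVP//B3LYP-D3(BJ)/def2-SVP in the gas phase that comes to 60.3 kcal/mol.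

What comes with the next level in line? Here the step shows a 98.5 kcal/mol barrier in electronic energy above the minimum at the reactant end of the path at M06-2X/def2-TZVP//B3LYP-D3(BJ)/def2-SVP in the gas phase. As for the shift, in electronic energy in the gas phase, the change from B3LYP-D3(BJ)/def2-SVP to M06-2X/def2-TZVP//B3LYP-D3(BJ)/def2-SVP raises the barrier, counted from the minimum at the reactant end of the path, by 5.4 kcal/mol. With it goes a reaction energy in electronic energy between the minima at the two ends of the path at M06-2X/def2-TZVP//B3LYP-D3(BJ)/def2-SVP in the gas phase that comes to 60.4 kcal/mol.

And the remaining level? Its single points yield a 95.8 kcal/mol barrier in electronic energy above the minimum at the reactant end of the path at ωB97M-V/def2-TZVP//B3LYP-D3(BJ)/def2-SVP in the gas phase, beside a reaction energy in electronic energy between the minima at the two ends of the path at ωB97M-V/def2-TZVP//B3LYP-D3(BJ)/def2-SVP in the gas phase that comes to 62.2 kcal/mol. Against the level of the geometry, in electronic energy in the gas phase, the change from B3LYP-D3(BJ)/def2-SVP to ωB97M-V/def2-TZVP//B3LYP-D3(BJ)/def2-SVP raises the barrier, counted from the minimum at the reactant end of the path, by 2.6 kcal/mol.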